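The reacting atoms and the groups on them stand in the labelled reaction `O=C(c1ccoc1)[N:2]=[S@:3](c1ccccc1)[CH2:7][CH3:5]>>[CH2:5]=[CH2:7].O=C(c1ccoc1)[NH:2][S:3]c1ccccc1`. The step drawn here, read from left to right, is a syn elimination of a sulfilimine over five centres, the nitrogen taking the beta hydrogen, giving an alkene and a sulfenamide. The reactant is a neutral molecule with no formal charges, and its sulfur, S3, carries three groups: the nitrogen N2, a phenyl ring and an ethyl group. The ethyl group is bonded to S3 through its methylene carbon C7, and its terminal methyl carbon C5 bears H5 along with two further hydrogens. N2 carries one substituent beyond S3, an acyl group, whose carbonyl carbon is bonded to a five-membered furan ring at a ring carbon separated from the ring oxygen by one further ring carbon. The drawing gives S3 a defined configuration, and the nitrogen-sulfur bond is drawn double. H5 passes from C5 to N2: H5-C5 breaks and the new bond H5-N2 forms. C7-S3 breaks as well. C5-C7 rises to a double bond, and C5 and C7 make up ethene. In the sulfenamide, N2 bears the former H5 beside the acyl group and S3, and the nitrogen-sulfur bond is drawn single; S3 has two neighbours, and the drawing marks no configuration there. The structures are the gas-phase ones throughout, and a solvent model is laid on them in single-point calculations; every barrier here is an electronic energy at B3LYP-D3(BJ)/def2-SVP; every barrier is taken from the reactant at its lowest located minimum. In the gas phase this step's barrier is 23.8 kcal/mol; in a conductor-like polarizable continuum model of toluene it is 24.6 kcal/mol, and the shift is +0.8 kcal/mol. Looking at all 75 counted steps of this class, the shifts centre on a median of +1.7 kcal/mol, with eight of ten inside +0.7 kcal/mol to +2.5 kcal/mol; this step, itself counted, lies within that span. If a further step of this class is in question, the barrier in the conductor-like model of toluene is estimated as the one in the gas phase plus 1.7 kcal/mol, in most cases within 1.0 kcal/mol (so far does the span reach from its median); the margin is on the shift alone, not on how true the continuum model is; more than half of the median shift is margin here (1.0 kcal/mol of 1.7 kcal/mol): the direction carries to a further step, the size much less so. For the step at hand, 23.8 kcal/mol plus 1.7 kcal/mol gives 25.5 kcal/mol; computed in the conductor-like model of toluene, the barrier is 24.6 kcal/mol; the two lie 0.9 kcal/mol apart, inside the margin; had nothing been added, only 0.8 kcal/mol would lie between the two: this step is served better without the rule.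

How often such an estimate holds was counted on some computed cases of the class; for further cases it may hold less often.

On the same geometries the more reliable ωB97M-V/def2-TZVP gives this step a gas-phase barrier of 34.3 kcal/mol.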